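A: Start at the reactant end, with `COC(=O)C[C:9]1=[C:6](C)[CH2:8][S@:4](=O)[O:3][CH2:5]1`. The ring holds six atoms: C9, C6, C8, S4, O3 and C5. C9 and C6 share the one carbon-carbon double bond of the ring. C6 carries a methyl group, and C9 carries a methylene that leads on to the methyl ester. C8 is a methylene between C6 and S4, and C5 is a methylene between C9 and O3. S4 is a stereocentre, bonded to C8 and O3 and doubly bonded to an oxygen outside the ring.

B: Show me the step as drawn.

A: Here it is: `COC(=O)C[C:9]1=[C:6](C)[CH2:8][S@:4](=O)[O:3][CH2:5]1>>COC(=O)C[C:9]([C:6](C)=[CH2:8])=[CH2:5].O=[S:4]=[O:3]`.

B: And its name?

A: As drawn, from left to right, this step is a retro-hetero-Diels-Alder loss of sulfur dioxide from a sultine to a diene.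

B: Now walk me through the right-hand side.

A: The diene `[CH2:8]=[C:6](C)[C:9](=[CH2:5])CC(=O)OC` has C8 and C5 as its two methylene ends, with C6 and C9 between them. The methyl group stays on C6, and the arm with the ester group stays on C9. S4 leaves with O3 and the oxygen from outside the ring, as `O=S=O`.

B: Name the bonds that change.

A: C8-S4 and C5-O3 break, so the ring opens. Each of the carbon ends, C8 and C5, loses its bond to a ring heteroatom. C8-C6 rises to a double bond. C9-C5 rises to a double bond as well. O3-S4 rises to a double bond, and C6-C9 drops to a single bond. At the transition state the reacting atoms form a ring of six atoms, endo.

B: What do the numbers along the path rest on?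

A: Here the level is B3LYP-D3(BJ)/def2-SVP in the gas phase, energies are told in electronic energy and a barrier is measured from the minimum at the reactant end of the path, save where something else is named. By bond order is meant the Wiberg bond order in the IAO basis.

B: Give me the two breaking bonds.

A: Look at C8-S4 and C5-O3: once 1% of the stretch of the path in which the bonds change lies behind, the electronic energy at B3LYP-D3(BJ)/def2-SVP in the gas phase has come to 2.6 kcal/mol above the minimum at the reactant end of the path; C8-S4 measures 1.97 Å (bond order 0.75), C5-O3 measures 1.48 Å (0.88).

B: How high does the path go?

A: The climb comes out as a 16.8 kcal/mol barrier at B3LYP-D3(BJ)/def2-SVP in the gas phase, in electronic energy, above the minimum at the reactant end of the path. Beside it stands a 21.0 kcal/mol barrier at ωB97M-V/def2-TZVP//B3LYP-D3(BJ)/def2-SVP in the gas phase, in electronic energy, above the minimum at the reactant end of the path.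

B: Where does the transition state lie?

A: 44% of the stretch of the path in which the bonds change lies before the transition state.

B: And how far have the two breaking bonds changed there?

A: At the transition state the two breaking bonds stand, on average, at 56% of their change in bond order; under 40% counts as early and over 60% as late, so it is central; the per cent of the stretch measures something else, the place on the way. The path runs in one stage.

B: Take me to the far side of the transition state.

A: Back to C8-S4 and C5-O3: once 98% of the stretch of the path in which the bonds change lies behind, the electronic energy at B3LYP-D3(BJ)/def2-SVP in the gas phase has come to 9.2 kcal/mol above the minimum at the reactant end of the path; C8-S4 measures 2.65 Å (bond order 0.13), C5-O3 measures 2.60 Å (0.06). For the step as drawn, the calculation has a reaction energy of 7.9 kcal/mol at B3LYP-D3(BJ)/def2-SVP in the gas phase, in electronic energy, between the minima at the two ends of the path.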